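The bonds that have to be made and broken are named by the labels of the reaction as drawn: `O=[C:6]1[C@@H:5]2[C:9](C(F)(F)F)=[CH:1][C@H:8]([O:11]1)[CH:7]=[C:4]2C(F)(F)F>>O=[C:6]=[O:11].FC(F)(F)[c:9]1[cH:5][c:4](C(F)(F)F)[cH:7][cH:8][cH:1]1`. The step drawn here, read from left to right, is a retro-Diels-Alder loss of carbon dioxide from the bicyclic adduct of a 2-pyrone and an alkyne. The reactant, `O=[C:6]1[O:11][C@H:8]2[CH:1]=[C:9](C(F)(F)F)[C@@H:5]1[C:4](C(F)(F)F)=[CH:7]2`, is a bicyclic lactone with two bridgeheads, C5 and C8, joined by three bridges. One bridge is the lactone link: C6 is bonded to C5 and carries the carbonyl oxygen, and O11 is bonded to C6 and to C8. A second bridge is the double bond C9-C1, and the third is the double bond C4-C7. C9 and C4 are the carbons bonded to C5, and each bears a trifluoromethyl group. C1 and C7 are the carbons bonded to C8, and each bears one hydrogen. C5 and C8 also bear one hydrogen each, and they are the two stereocentres as drawn. The six carbons C1, C4, C5, C7, C8 and C9 already make up a six-membered ring in the reactant.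

Two bonds must break: C5-C6 and C8-O11. These are the two links that tie the lactone bridge to the bridgeheads. No bond forms between atoms that are unbonded in the reactant, and every other change lies in a bond already present. O11-C6 rises to a double bond, and this gives the linear carbon dioxide, `O=C=O`. C5-C9, C5-C4, C1-C8 and C8-C7, all drawn single in the reactant, gain double-bond character. C9-C1 and C4-C7, drawn double in the reactant, become bonds of the same ring in the product. What is new in `FC(F)(F)[c:9]1[cH:1][cH:8][cH:7][c:4](C(F)(F)F)[cH:5]1` is the benzene ring on those six carbons, with C5 as the ring carbon between the two trifluoromethyl groups and with C5 and C8 no longer stereocentres.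

Both barriers count from the reactant at its lowest located minimum, at B3LYP-D3(BJ)/def2-SVP, with geometries and harmonic frequencies of that level, as an ideal gas at 298.15 K and 1 atm; in this class one molecule passes through the saddle point. From electronic to Gibbs free energy a barrier adds three changes: zero-point energy, thermal enthalpy, and entropy times minus the temperature. The barrier goes from 16.2 kcal/mol in electronic energy to 14.0 kcal/mol in free energy: by -2.2 kcal/mol. By itself the entropy term is -0.5 kcal/mol: on one molecule's way to the saddle point, translation and nearly all rotation stay as they were. In the 163 reactions counted for this class the median correction is -1.9 kcal/mol, four in five from -2.2 kcal/mol to -1.5 kcal/mol; here it lies at the lower end of that range. A margin of 0.4 kcal/mol around the electronic barrier less 1.9 kcal/mol took in at least four in five of these reactions: keep it for a further reaction. Here: 14.3 kcal/mol with the median correction, 14.0 kcal/mol by the calculation: 0.3 kcal/mol apart, inside the margin.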